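`C[C:6](C)=[CH2:9].C[C:2](=[O:1])[O:4][OH:3]`

Both reactions start from the same partner, `C[C:2](=[O:1])[O:4][OH:3]`, and make the same bond changes. C9-O3 and C6-O3 form, and a three-membered ring closes. O3-O4 breaks. O3-H3 breaks too, and H3-O1 forms. C9-C6 drops to a single bond, C2-O1 drops to a single bond, and O4-C2 rises to a double bond. Acetic acid, `CC(=O)O`, leaves in both cases.

What differs? One group on C6 is a methyl group in `[CH2:9]=[C:6](C)C` and a hydroxymethyl group in `[CH2:9]=[C:6](C)CO`. C6 is a reacting atom that gains a bond to O3, and so the change sits directly on the reacting atoms. The hydroxyl oxygen of the new group stands on the carbon attached to C6. The second group on C6, a methyl group, is common to both molecules.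

What does this one change do to the barrier? Unless something else is named, an energy here is an electronic energy at ωB97M-V/def2-TZVP on geometries from B3LYP-D3(BJ)/def2-SVP in the gas phase, and a barrier is counted from the separated molecules. The calculation finds that from the methyl member to the hydroxymethyl member the barrier in electronic energy above the separated molecules at ωB97M-V/def2-TZVP//B3LYP-D3(BJ)/def2-SVP in the gas phase goes down by 1.8 kcal/mol, from 21.7 kcal/mol to 19.9 kcal/mol.

What happens at each transition state, bond by bond? By bond order is meant the Wiberg bond order in the IAO basis, at B3LYP-D3(BJ)/def2-SVP. The group stands on C6. How far has C6-O3 come in each member? C6-O3 is further along than O3-H3 at the transition state of the methyl member, and at the transition state of the hydroxymethyl member, O3-O4 is further along than C6-O3.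

How does C9-O3, at the methylene end of the double bond, stand against the bonds to H3? C9-O3 is further along than H3-O1 at the transition state of the hydroxymethyl member, and at the transition state of the hydroxymethyl member, C9-O3 is further along than O3-H3. For the other member, at the transition state of the methyl member, H3-O1 is less advanced than C9-O3, and at the transition state of the methyl member, O3-H3 is less advanced than C9-O3.

And O3-O4, the bond between the two peroxide oxygens? At the transition state of the methyl member, H3-O1 is less advanced than O3-O4, and O3-O4 is further along than O3-H3 at the transition state of the methyl member. For the other member, at the transition state of the hydroxymethyl member, H3-O1 is less advanced than O3-O4, and at the transition state of the hydroxymethyl member, O3-H3 is less advanced than O3-O4.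

How do the two members compare, bond for bond? The two members are about the same in the mean share of their change in bond order that the several forming and breaking bonds have made, the share of its change in bond order that C9-O3 has made, the share of its change in bond order that C6-O3 has made, the share of its change in bond order that H3-O1 has made, the share of its change in bond order that O3-H3 has made, the share of its change in bond order that O3-O4 has made and the synchronicity, all at the transition state.

Where on the path do the two saddle points stand? The transition state is early in both members.

Where does the step end? Computed for both sides of each reaction, the reaction energy in electronic energy between the separate, relaxed molecules of the two sides at ωB97M-V/def2-TZVP//B3LYP-D3(BJ)/def2-SVP in the gas phase for the methyl member, -51.0 kcal/mol, is higher than that for the hydroxymethyl member, -53.3 kcal/mol.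

How do the barriers stand at the geometry's own level? In that calculation, the barrier in electronic energy above the separated molecules at B3LYP-D3(BJ)/def2-SVP in the gas phase for the hydroxymethyl member, 7.0 kcal/mol, is lower than that for the methyl member, 10.9 kcal/mol.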